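`CCC[C:5]#[N+:9][S-:6].C[C:2](CC(F)(F)F)=[O:7]`

Student: What happens when this nitrile sulfide meets this carbonyl compound, and how high is the barrier on the way?

Tutor: Let us begin with what the drawing itself tells us. In the nitrile sulfide, C5 carries a propyl chain and is joined by a triple bond to N9, which bears the positive charge. N9 is bonded in turn to S6, which bears the negative charge. In the carbonyl compound, C2 is double-bonded to O7 and carries two groups: a methyl group and a methylene group that leads on to a trifluoromethyl group. The whole change as drawn is `CCC[C:5]#[N+:9][S-:6].C[C:2](CC(F)(F)F)=[O:7]>>CCC[C:5]1=[N:9][S:6][C@@:2](C)(CC(F)(F)F)[O:7]1`. The step drawn here, read from left to right, is a 1,3-dipolar cycloaddition of a nitrile sulfide to a carbonyl group.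

Now put the two sides next to each other. The drawn product holds a five-membered ring. Two bonds form: C5-O7 and S6-C2. The carbonyl oxygen thus ends up on the nitrile carbon, and the sulfur ends up on the carbonyl carbon. O7-C2 drops to a single bond. C5-N9 is drawn triple on the left and double on the right. C5 keeps its propyl chain, and C2 keeps its methyl and methylene groups. The positive and negative charges of the left side are gone from the drawn product.

Your second question needs energies, and those need a convention: unless the sentence names something else, read every energy as electronic energy at B3LYP-D3(BJ)/def2-SVP in the gas phase and every barrier as measured from the complex of the two partners. By bond order is meant the Wiberg bond order in the IAO basis, by charge the IAO charge.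

Follow the path from the reactant end and keep your eye on two pairs of atoms, C5 with O7 and S6 with C2. 49% into the stretch of the path in which the bonds change, the electronic energy at B3LYP-D3(BJ)/def2-SVP in the gas phase stands at 13.7 kcal/mol above the complex of the two partners; C5-O7 is 2.00 Å long (bond order 0.26), S6-C2 is 2.52 Å long (0.36).

Where does the transition state lie? The transition state comes at 53% of the stretch of the path in which the bonds change.

How far have the two forming bonds come at that point? The two forming bonds have made 37% of their change in bond order at the transition state, on average: by that measure (under 40% early, over 60% late) it is early; where it lies on the way, in per cent of the stretch, is another measure.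

And how high is the barrier you asked about? The calculation gives a 13.9 kcal/mol barrier above the complex of the two partners, in electronic energy at B3LYP-D3(BJ)/def2-SVP in the gas phase, and beside it stands a 15.0 kcal/mol barrier above the complex of the two partners, in electronic energy at ωB97M-V/def2-TZVP//B3LYP-D3(BJ)/def2-SVP in the gas phase. Along the path the bonds change in one stage.

Return now to C5-O7 and S6-C2. 98% into the stretch of the path in which the bonds change, the electronic energy at B3LYP-D3(BJ)/def2-SVP in the gas phase stands at 12.8 kcal/mol below the complex of the two partners; C5-O7 is 1.40 Å long (bond order 0.98), S6-C2 is 2.08 Å long (0.84). At 98% of that stretch the path is not yet at its end: the energy there lies 5.1 kcal/mol above the minimum at the product end of the path. The calculation finds a -17.9 kcal/mol reaction energy between the minima at the two ends of the path, in electronic energy at B3LYP-D3(BJ)/def2-SVP in the gas phase. With the geometries unchanged, a better level, ωB97M-V/def2-TZVP, gives this step a reaction energy of -25.7 kcal/mol.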